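`[H]/[N:4]=[C:1](\N)[C:7]1(N)O[CH2:3]1.[H][H]`

A ring of six atoms carries the change at the saddle point: C3, Ha, Hb, N4, C1 and C7. What has to happen around it can be read from the drawn structures alone. In `[H]/[N:4]=[C:1](\N)[C:7]1(N)[CH2:3]O1` a three-membered ring holds C7, C3 and an oxygen atom. C7 also bears an amino group and is joined to C1, and C1 carries a second amino group and a double bond to N4. The partner `[H][H]` brings the two hydrogen atoms. Two bonds break: Hb-Ha and C3-C7, and the loss of C3-C7 opens the three-membered ring. Two bonds form: C3-Ha and N4-Hb. C1-N4 drops to a single bond, and C7-C1 rises to a double bond. The product is `[CH3:3]O[C:7](N)=[C:1](N)[NH2:4]`, with C3 now a methyl group on the oxygen.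

Before any height is believed, a sceptic asks where the geometries come from. The saddle point and the minima on both sides were optimised at B3LYP-D3(BJ)/def2-SVP, and every other level here is a single point on those geometries. How high is the barrier at each level, and how far does each number lie from that of the geometry's own level? What follows is electronic energy at B3LYP-D3(BJ)/def2-SVP in the gas phase wherever nothing else is named, with each barrier counted from the separated molecules.

The calculation puts before this step a 61.6 kcal/mol barrier in electronic energy above the separated molecules at B3LYP-D3(BJ)/def2-SVP in the gas phase. What remains once the dispersion term is left out? The answer is a 64.1 kcal/mol barrier in electronic energy above the separated molecules at B3LYP/def2-SVP//B3LYP-D3(BJ)/def2-SVP in the gas phase. The next question concerns a different functional and a different basis set. Here the step faces a 71.7 kcal/mol barrier in electronic energy above the separated molecules at M06-2X/def2-TZVP//B3LYP-D3(BJ)/def2-SVP in the gas phase. The remaining level brings a 71.9 kcal/mol barrier in electronic energy above the separated molecules at ωB97M-V/def2-TZVP//B3LYP-D3(BJ)/def2-SVP in the gas phase.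

Now each distance has to be stated on its own. What does the dispersion term do? At B3LYP-D3(BJ)/def2-SVP, in electronic energy, the D3(BJ) dispersion term lowers the barrier, counted from the separated molecules, by 2.6 kcal/mol. And the level that came next in the row? Going from B3LYP-D3(BJ)/def2-SVP to M06-2X/def2-TZVP//B3LYP-D3(BJ)/def2-SVP, in electronic energy in the gas phase, raises the barrier, counted from the separated molecules, by 10.1 kcal/mol. For the remaining level, going from B3LYP-D3(BJ)/def2-SVP to ωB97M-V/def2-TZVP//B3LYP-D3(BJ)/def2-SVP, in electronic energy in the gas phase, raises the barrier, counted from the separated molecules, by 10.3 kcal/mol.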